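What barrier does the step `C[C@H]1[O:9][C@H:5]2C[C@@:6]12C>>C[C@H]1[O+:9]=[C-:5]C[C@H:6]1C` have in two kinds of calculation, and where does it stand among the steps of its class?

Let us start with the bonds that have to be made and broken: C6-H5 forms, while C5-H5 and C5-C6 break, and O9-C5 rises to a double bond. By its class are meant the steps of two public data sets, computed anew, that share its pattern of bonds formed, broken and changed in order between the same elements.

Now look at the reactant, `C[C@H]1[O:9][C@H:5]2C[C@:6]21C`. It is a neutral bicyclic molecule built from five ring atoms: O9, C5, C6, a methylene carbon, and a methine carbon that carries a methyl group and a hydrogen. C5 and C6 are shared by two rings. One ring has three atoms: C5, C6 and the methylene carbon. The other ring has four atoms: C5, C6, the methine carbon and O9.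

Next, read off what sits at the reacting atoms. C5 carries H5, O9, the methylene carbon and C6. C6 carries a methyl group, the methine carbon, the methylene carbon and C5, so it has no hydrogen of its own. O9 is bonded to C5 and to the methine carbon.

In this step H5 leaves C5 and ends on C6, the partner of C5 in the bond that breaks. At the saddle point the atoms C5, H5 and C6 make up a ring of three, and O9-C5 lies outside it.

The product, `C[C@@H:6]1C[C-:5]=[O+:9][C@@H]1C`, has one ring of five atoms where the reactant had two rings. C5 now bears no hydrogen and has two neighbours, O9 and the methylene carbon. It is drawn with a negative formal charge, and O9 with a positive one. C6 now bears the former H5 and its methyl group.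

Electronic energies in the gas phase, barriers from the minimum at the reactant end of the path; both levels on geometries from B3LYP-D3(BJ)/def2-SVP. This step's barrier is 59.2 kcal/mol at B3LYP/def2-SVP and 58.7 kcal/mol at B3LYP-D3(BJ)/def2-SVP: it moves by -0.5 kcal/mol. Among the 223 steps of its class computed alike the median move is -0.3 kcal/mol; between -0.6 kcal/mol and +0.2 kcal/mol lie eight of ten: this step lies inside that span. Between B3LYP/def2-SVP and B3LYP-D3(BJ)/def2-SVP the class's median move is small, -0.3 kcal/mol: on a next step of this class computed alike it is the allowance that counts: 0.5 kcal/mol around the barrier at B3LYP/def2-SVP with the median added, as in eight of ten or more of these steps. For this step the sum is 58.9 kcal/mol and the barrier at B3LYP-D3(BJ)/def2-SVP 58.7 kcal/mol: 0.2 kcal/mol apart, within the allowance; with nothing added the two barriers lie 0.5 kcal/mol apart; this step is itself among the 223 steps counted.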